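The question is how high the barrier of the step `FC(F)(F)[c:1]1[n:9][n:7][n:3](C2CC2)[n:8]1>>FC(F)(F)[C:1]#[N+:8][N-:3]C1CC1.[N:9]#[N:7]` stands and what its transition state looks like.

The forecaster pictured a stabilised five-membered ring that would have to be given up before the triple bond of the leaving dinitrogen had formed.

The drawn structures give the frame for that thought. The ring holds one carbon, C1, and four nitrogens, N3, N7, N8 and N9, linked in the sequence C1, N9, N7, N3, N8 and back to C1. C1 carries the trifluoromethyl group and N3 the cyclopropyl group. As drawn, from left to right, this step is a loss of dinitrogen from a 2,5-disubstituted tetrazole to a nitrile imine. The bonds C1-N9 and N3-N7 break, and N9 and N7 leave as a molecule of dinitrogen with a triple bond between them. C1, N8 and N3 remain as a chain. In that chain C1 and N8 are drawn with a triple bond, N8 with a formal positive charge and N3 with a formal negative charge, and the two substituents stay on their atoms.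

The forecaster reasoned that the trifluoromethyl group would destabilise developing cationic character at C1 and N8, so it should do little to ease the barrier. The forecaster judged the cyclopropyl group a weak donor that would help only slightly. The forecaster expected the two breaking bonds to stretch unequally. It reasoned that the single bond N3-N7 would be the weaker of the two. It argued that the nitrile imine would need both bonds gone before gaining its own stabilisation, so C1-N9 should also be well stretched. The forecaster expected each bond to stand well beyond its ring value at the transition state. The forecaster reasoned that a step endothermic in enthalpy but losing dinitrogen should have a central transition state.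

Now to the calculation, and to the energy of the climb. The level is ωB97M-V/def2-TZVP//B3LYP-D3(BJ)/def2-SVP in the gas phase and the energies are given in free energy (harmonic, 1 atm), unless something else is named; a barrier is counted from the minimum at the reactant end of the path. On the geometries optimised at B3LYP-D3(BJ)/def2-SVP, the saddle point's and those of the minima on both sides, the barrier in free energy (harmonic, 1 atm) above the minimum at the reactant end of the path in the gas phase comes to 39.8 kcal/mol at B3LYP-D3(BJ)/def2-SVP, 39.2 kcal/mol at B3LYP/6-31G(d), 36.3 kcal/mol at B3LYP-D3(BJ)/def2-TZVP, 49.4 kcal/mol at M06-2X/6-31G(d) and 47.5 kcal/mol at ωB97M-V/def2-TZVP. The blind forecast of 38.0 kcal/mol for the barrier in free energy (harmonic, 1 atm) above the minimum at the reactant end of the path at ωB97M-V/def2-TZVP//B3LYP-D3(BJ)/def2-SVP in the gas phase was 9.5 kcal/mol too low.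

For the step as a whole the calculation has a reaction energy in free energy (harmonic, 1 atm) between the minima at the two ends of the path at ωB97M-V/def2-TZVP//B3LYP-D3(BJ)/def2-SVP in the gas phase that comes to 15.3 kcal/mol. Going from the gas phase to a conductor-like polarizable continuum model of toluene at B3LYP-D3(BJ)/def2-SVP, in electronic energy, raises the barrier, counted from the reactant at its lowest located minimum, by 1.8 kcal/mol. Going from the gas phase to the SMD (solvation model based on density) continuum model of acetonitrile at B3LYP-D3(BJ)/def2-SVP, in electronic energy, raises the barrier, counted from the reactant at its lowest located minimum, by 4.2 kcal/mol.

With the energies in place, the geometry of the saddle point is next, one breaking bond at a time. The optimised structure of the tetrazole has a C1-N9 distance of 1.35 Å at the reactant end of the path, and the saddle point has a C1-N9 distance of 1.78 Å at the transition state. The forecast of 2.05 Å for C1-N9 was 0.27 Å too long.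

The same question goes to the other breaking bond. The ring starts with an N3-N7 distance of 1.33 Å at the reactant end of the path, and the saddle point shows an N3-N7 distance of 2.31 Å at the transition state. The forecast of 1.95 Å for N3-N7 was 0.36 Å too short.

Lengths alone leave open how much of each bond remains, and that calls for a measure of bonding. By bond order is meant the Wiberg bond order in the IAO basis, by charge the IAO charge, at B3LYP-D3(BJ)/def2-SVP. The bond order of C1-N9 at the transition state, 0.53, is larger than that of N3-N7, 0.24. In the two emerging fragments the saddle point shows a C1-N8 bond order of 1.74 at the transition state, an N7-N9 bond order of 2.59 and an N8-N3 bond order of 1.55.

Two ring atoms are worth following for their charges, the nitrogen that stays in the chain and the nitrogen that leaves. N3 goes from 0.17 e on N3 at the reactant end of the path to -0.15 e on N3 at the transition state. N9 goes from -0.19 e on N9 at the reactant end of the path to -0.01 e on N9 at the transition state.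

What remains is the look of the transition state and the course of the path through it. The path runs in two stages through a single transition state, with no minimum between them. Along the path C1-N9 lags behind N3-N7. C1-N9 has made 62% of its change in bond order at the transition state. N3-N7 has made 81% of its change in bond order. The saddle point has a synchronicity of 0.86 at the transition state. On average the two breaking bonds stand at 72% of their change in bond order at the transition state. The blind forecast that the transition state would be central does not hold: this is a late transition state.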